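Start with the bonds you have to make and break, and read them off the labels: `CO[C:9](=[O:3])[CH-:8][N+:4]#[C:6]c1cccnc1>>CO[c:9]1[o:3][c:6](-c2cccnc2)[n:4][cH:8]1`. The step drawn here, read from left to right, is a ring closure of a C-acyl nitrile ylide to an oxazole.

What stands on the left? An open chain, with a methyl ester at one end: its carbonyl carbon C9 carries the doubly bonded oxygen O3 and the methoxy group. C9 is joined to C8, which bears one hydrogen and a formal negative charge. C8 is joined to N4, which bears a formal positive charge. N4 has a triple bond to C6, and C6 carries a pyridine ring, attached at the position meta to its nitrogen. What stands on the right? A neutral molecule built on a five-membered ring that holds one oxygen and one nitrogen. Which bond is new? C6-O3 forms, and the ring O3, C6, N4, C8, C9 closes. Which bonds are gone? None. Draw the product ring with localised bonds, and you see the rest of the change: C9-O3 drops to a single bond, C8-C9 rises to a double bond, and C6-N4, triple on the left, is double on the right.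

Reaction energies are differences between the reactant and the product, each at its lowest located minimum; all energies are electronic energies in the gas phase; the geometries come from B3LYP-D3(BJ)/def2-SVP and stay the same at both levels. This step's reaction energy is -24.4 kcal/mol at B3LYP-D3(BJ)/def2-SVP and -21.8 kcal/mol at B3LYP-D3(BJ)/def2-TZVP; the shift is +2.6 kcal/mol. In this class, with 54 steps counted, shifts run from +1.6 kcal/mol to +3.0 kcal/mol in eight cases of ten, with a median of +2.3 kcal/mol; this step is among those counted and lies inside that span. For a further step in this class, its reaction energy at B3LYP-D3(BJ)/def2-SVP plus 2.3 kcal/mol stands for the one at B3LYP-D3(BJ)/def2-TZVP, with a margin of 0.7 kcal/mol, as far as that span reaches from the median; what the margin covers is the shift's spread among the counted steps, not the error of either level. Applied to this step, the rule turns -24.4 kcal/mol into -22.1 kcal/mol (plus 2.3 kcal/mol); the calculation at B3LYP-D3(BJ)/def2-TZVP has -21.8 kcal/mol; the difference, 0.3 kcal/mol, is inside the margin; if the 2.3 kcal/mol is left out, the gap comes to 2.6 kcal/mol. On the same geometries the more reliable ωB97M-V/def2-TZVP gives this step a reaction energy of -31.5 kcal/mol.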